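In `N#CC[N:8]=[N+:6]=[N-:1].C1CC1[C:7]#[CH:4]>>N#CC[n:8]1[n:6][n:1][c:7](C2CC2)[cH:4]1`, the bonds to be made are N8-C4 and N1-C7. The step drawn here, read from left to right, is a 1,3-dipolar cycloaddition of an azide to an alkyne. The azide `N#CC[N:8]=[N+:6]=[N-:1]` is a chain of three nitrogen atoms, N8, N6 and N1, attached through N8 to a methylene carbon, and that methylene carbon carries the cyano group. As drawn, N6 bears a formal positive charge and N1 a formal negative charge, while N8 is the one nitrogen of the chain with a carbon substituent. The alkyne `[CH:4]#[C:7]C1CC1` is terminal: C4 bears a hydrogen atom and C7 bears a cyclopropyl group. That group is a three-membered carbon ring. Two bonds form, and each joins a nitrogen to a carbon: N8, the substituted end of the azide, bonds to C4, the hydrogen-bearing end of the alkyne, and N1, the bare end of the azide, bonds to C7, the end with the cyclopropyl group. In the drawing of the azide, N8-N6 and N6-N1 are double bonds, and in the product they are ring bonds; C4-C7 is a triple bond in the alkyne and a ring bond in the product. The product `N#CC[n:8]1[cH:4][c:7](C2CC2)[n:1][n:6]1` is a triazole, a five-membered ring of three nitrogen atoms and two carbon atoms, and it carries no formal charge. In that ring N8 bears the cyanomethyl group, C7 the cyclopropyl group and C4 its hydrogen atom, with C4 standing between N8 and C7. Geometries from B3LYP-D3(BJ)/def2-SVP; on them electronic energies in the gas phase, barriers from the separated molecules. -5.0 kcal/mol: by so much this step's barrier moves from B3LYP/def2-SVP, 18.9 kcal/mol, to B3LYP-D3(BJ)/def2-SVP, 13.9 kcal/mol. The class's own record, 125 steps computed alike: a median move of -6.6 kcal/mol, eight of ten from -8.0 kcal/mol to -5.2 kcal/mol: this step lies over the upper end of that span. For a next step of this class computed alike: add the class's median to the barrier at B3LYP/def2-SVP and allow for 1.4 kcal/mol: so near the sum came to the barrier at B3LYP-D3(BJ)/def2-SVP in eight of ten or more of these steps. Tried on this step: 12.3 kcal/mol expected, 13.9 kcal/mol found at B3LYP-D3(BJ)/def2-SVP: off by 1.6 kcal/mol, outside the allowance.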